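`c1coc(C/[C:2](=[O+:6]/[O-:9])[CH2:4]c2ccco2)c1`

C2 carries two identical arms, each a methylene group ending in a furan ring that is joined through the ring carbon next to the ring oxygen, and it also carries O6: `c1coc(C/[C:2](=[O+:6]/[O-:9])[CH2:4]c2ccco2)c1>>c1coc(C/[C:2]([O:6][OH:9])=[CH:4]/c2ccco2)c1`. As drawn, from left to right, this step is a 1,4-shift of a hydrogen from the syn alkyl group of a carbonyl oxide to its end oxygen. C2 is the carbon of the carbonyl oxide and is double-bonded to O6. O6 bears a formal positive charge and is joined to the end oxygen O9, which bears a formal negative charge and has no other bond. C4 is the methylene carbon of one arm: it carries H4, a second hydrogen, a furan ring and C2. H4-C4 breaks and H4-O9 forms. C4-C2 rises to a double bond, and C2-O6 drops to a single bond. The product `[OH:9][O:6]/[C:2](=[CH:4]\c1ccco1)Cc1ccco1` has no formal charge on either oxygen. What is new in it is a hydroperoxide group on C2, with the former H4 on O9, and a carbon-carbon double bond between C2 and C4. C4 now bears one hydrogen and its furan ring, and C2 bears the hydroperoxide group and the other furylmethyl arm. Geometries from B3LYP-D3(BJ)/def2-SVP; on them electronic energies in the gas phase, barriers from the reactant at its lowest located minimum. This step's barrier is 20.0 kcal/mol at B3LYP-D3(BJ)/def2-SVP and 20.8 kcal/mol at ωB97M-V/def2-TZVP: it moves by +0.8 kcal/mol. Its class, 52 steps computed alike, has a median of +0.1 kcal/mol for that change, with eight of ten from -0.9 kcal/mol to +0.8 kcal/mol: this step lies at the upper edge of that span. The class's median move is small, +0.1 kcal/mol, so it is the allowance that counts; the barrier at ωB97M-V/def2-TZVP of a next step computed alike is estimated by its barrier at B3LYP-D3(BJ)/def2-SVP with the class's median added, give or take 1.0 kcal/mol: the sum lay that near in eight of ten or more of the steps counted. Left as it stands, this step's 20.0 kcal/mol at B3LYP-D3(BJ)/def2-SVP lies 0.8 kcal/mol from its barrier at ωB97M-V/def2-TZVP; with the median added the sum reads 20.1 kcal/mol and misses by 0.7 kcal/mol: within the allowance. This step is itself among the 52 steps counted.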